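`C=C/[C:4](O[Si](C)(C)C)=[CH:5]\[CH:1]=[CH:3]/[CH3:6]`

On the left-hand side, C4 carries a trimethylsilyloxy group and a vinyl group and is double-bonded to C5, and the methyl carbon C6 sits on C3 at the other end of the chain: `C=C/[C:4](O[Si](C)(C)C)=[CH:5]\[CH:1]=[CH:3]/[CH3:6]>>C=C[C@H:4](O[Si](C)(C)C)/[CH:5]=[CH:1]\[CH:3]=[CH2:6]`. On the right, C4 is a saturated carbon bearing the oxygen, the vinyl group, C5 and the former H6. Reading across the arrow, the H6-C6 bond breaks and the H6-C4 bond forms. C6-C3 and C1-C5 each rise to a double bond, and C3-C1 and C5-C4 each drop to a single bond.

As drawn, from left to right, this step is a [1,5]-sigmatropic hydrogen shift.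

The forecaster assumed a concerted shift with no charge separation. It reasoned that the cis double bond between C1 and C3 would hold the methyl group close to C4 at small cost. It expected oxygen donation to make C4 electron rich, which should slightly raise the cost of taking on the hydrogen, but that premise is probably mistaken, as such donation enriches the far carbon of the enol ether, C5. The forecaster mistook the methyl carbon, which is allylic, for an unactivated one, and so argued that it would offer no anionic or radical help. It concluded that nothing should make this shift unusually easy. The overall step was expected to cost energy. The forecaster reasoned that a conjugated triene would give way to a diene and an isolated vinyl group. It judged that trading a trisubstituted alkene for a terminal one should add to the cost.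

Now for the numbers: the level is ωB97M-V/def2-TZVP//B3LYP-D3(BJ)/def2-SVP in the gas phase and the energies are given in electronic energy, unless something else is named; a barrier is counted from the reactant at its lowest located minimum. The calculation gives a 43.7 kcal/mol barrier in electronic energy above the reactant at its lowest located minimum at ωB97M-V/def2-TZVP//B3LYP-D3(BJ)/def2-SVP in the gas phase. The blind forecast of 36.0 kcal/mol for the barrier in electronic energy above the reactant at its lowest located minimum at ωB97M-V/def2-TZVP//B3LYP-D3(BJ)/def2-SVP in the gas phase was 7.7 kcal/mol too low.

The count can start from a second place, the end of the path itself, and from there the step costs a 37.5 kcal/mol barrier in electronic energy above the minimum at the reactant end of the path at ωB97M-V/def2-TZVP//B3LYP-D3(BJ)/def2-SVP in the gas phase.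

Next, keep the structures and change the method. On the geometries optimised at B3LYP-D3(BJ)/def2-SVP, the saddle point's and those of the minima on both sides, the barrier in electronic energy above the reactant at its lowest located minimum in the gas phase comes to 42.2 kcal/mol at B3LYP-D3(BJ)/def2-SVP, 43.3 kcal/mol at B3LYP-D3(BJ)/def2-TZVP, 43.0 kcal/mol at ωB97X-D/6-311+G(d,p) and 43.7 kcal/mol at ωB97M-V/def2-TZVP. Taking the shifts one at a time, in electronic energy in the gas phase, the change from B3LYP-D3(BJ)/def2-SVP to B3LYP-D3(BJ)/def2-TZVP//B3LYP-D3(BJ)/def2-SVP raises the barrier, counted from the reactant at its lowest located minimum, by 1.1 kcal/mol. Then, in electronic energy in the gas phase, the change from B3LYP-D3(BJ)/def2-SVP to ωB97X-D/6-311+G(d,p)//B3LYP-D3(BJ)/def2-SVP moves the barrier, counted from the reactant at its lowest located minimum, by 0.7 kcal/mol, which counts as about the same.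

Solvent comes last. Going from the gas phase to a conductor-like polarizable continuum model of acetonitrile at B3LYP-D3(BJ)/def2-SVP, in electronic energy, moves the barrier, counted from the reactant at its lowest located minimum, by 0.9 kcal/mol, which counts as about the same. A second solvent enters here: going from the gas phase to a conductor-like polarizable continuum model of toluene at B3LYP-D3(BJ)/def2-SVP, in electronic energy, moves the barrier, counted from the reactant at its lowest located minimum, by 0.5 kcal/mol, which counts as about the same. Its other model comes next: going from the gas phase to the SMD (solvation model based on density) continuum model of toluene at B3LYP-D3(BJ)/def2-SVP, in electronic energy, moves the barrier, counted from the reactant at its lowest located minimum, by 0.6 kcal/mol, which counts as about the same.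

The step leads to `C=C/C=C\[C@H](C=C)O[Si](C)(C)C`. The path closes with a reaction energy of 5.2 kcal/mol in electronic energy between the minima at the two ends of the path at ωB97M-V/def2-TZVP//B3LYP-D3(BJ)/def2-SVP in the gas phase. The starting method has a reaction energy of 8.5 kcal/mol in electronic energy between the minima at the two ends of the path at B3LYP-D3(BJ)/def2-SVP in the gas phase. The separate molecules show a reaction energy of 10.2 kcal/mol in electronic energy between the separate, relaxed molecules of the two sides at ωB97M-V/def2-TZVP//B3LYP-D3(BJ)/def2-SVP in the gas phase. The blind forecast of 6.0 kcal/mol for the reaction energy in electronic energy between the separate, relaxed molecules of the two sides at ωB97M-V/def2-TZVP//B3LYP-D3(BJ)/def2-SVP in the gas phase was 4.2 kcal/mol too low.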